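The question is how high the barrier of the step `CC/[C:1](=[N:7]\C(F)F)[N:5](C)[C:8](C)=O>>CC/[C:1]([N:7](C(F)F)[C:8](C)=O)=[N:5]\C` is, and which number deserves that name. As drawn, C1 carries an ethyl group and is bonded to both nitrogens. N5 bears a methyl group and the acetyl group, whose carbonyl carbon is C8. N7 bears a difluoromethyl group and is joined to C1 by the double bond. In the product, C8 sits on N7. C8-N7 forms and C8-N5 breaks, while C1-N7 drops to a single bond and N5-C1 rises to a double bond.

As drawn, from left to right, this step is a 1,3-shift of an acyl group between the two nitrogens of an amidine.

The forecaster reasoned that the lone pair of N7 would attack C8. It pictured a cyclic transition state in which C8 binds N5 and N7 at once. It expected such a transition state to be costly with no catalyst to relay a proton, but that reason is mistaken, since no proton moves in this step. The forecaster thought the two fluorines would blunt the nucleophilicity of N7. It argued that the amide conjugation of the acetyl group with N5 would have to be given up on the way in. Both costs were expected to push the barrier up.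

For the far end of the step, the forecaster reasoned that a difluoromethyl group on the acetyl-bearing nitrogen would weaken donation of its lone pair into the carbonyl. The methyl group on N5 was thought to donate electrons in the reactant. A less depleted amidine pi system and the small methyl group on the product imine should count against this. The forecaster concluded that the lost amide stabilization should dominate and leave the step uphill.

Numbers need a convention, and one applies from here on: the level is ωB97M-V/def2-TZVP//B3LYP-D3(BJ)/def2-SVP in the gas phase, the energies are given in electronic energy and a barrier is counted from the reactant at its lowest located minimum, unless something else is named. The calculation arrives at a barrier that comes to 30.6 kcal/mol in electronic energy above the reactant at its lowest located minimum at ωB97M-V/def2-TZVP//B3LYP-D3(BJ)/def2-SVP in the gas phase.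

The blind forecast of 33.0 kcal/mol for the barrier in electronic energy above the reactant at its lowest located minimum at ωB97M-V/def2-TZVP//B3LYP-D3(BJ)/def2-SVP in the gas phase turned out 2.4 kcal/mol too high.

The starting point of the count is a choice of its own. The path itself begins at a minimum, and the count can begin there too. That zero yields a barrier that comes to 30.0 kcal/mol in electronic energy above the minimum at the reactant end of the path at ωB97M-V/def2-TZVP//B3LYP-D3(BJ)/def2-SVP in the gas phase.

Now the level of theory: level after level on the same structures (the saddle point and the minima on both sides, from B3LYP-D3(BJ)/def2-SVP), the barrier in electronic energy above the reactant at its lowest located minimum in the gas phase reads 29.4 kcal/mol at B3LYP-D3(BJ)/def2-SVP, 32.2 kcal/mol at M06-2X/6-311+G(d,p), 33.0 kcal/mol at M06-2X/6-31G(d), 29.1 kcal/mol at ωB97X-D/def2-SVP and 30.6 kcal/mol at ωB97M-V/def2-TZVP. Each entry can also be read as a shift against the level of the geometry. In one pair, from B3LYP-D3(BJ)/def2-SVP to M06-2X/6-311+G(d,p)//B3LYP-D3(BJ)/def2-SVP the barrier, counted from the reactant at its lowest located minimum, rises by 2.8 kcal/mol; both barriers are in electronic energy in the gas phase. In a second pair, from B3LYP-D3(BJ)/def2-SVP to M06-2X/6-31G(d)//B3LYP-D3(BJ)/def2-SVP the barrier, counted from the reactant at its lowest located minimum, rises by 3.6 kcal/mol; both barriers are in electronic energy in the gas phase. In the third pair, from B3LYP-D3(BJ)/def2-SVP to ωB97X-D/def2-SVP//B3LYP-D3(BJ)/def2-SVP the barrier, counted from the reactant at its lowest located minimum, moves by 0.3 kcal/mol: the two values count as about the same; both barriers are in electronic energy in the gas phase.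

Solvent shifts come last. The barrier, counted from the reactant at its lowest located minimum, falls by 1.7 kcal/mol on the way from the gas phase into a conductor-like polarizable continuum model of acetonitrile, at B3LYP-D3(BJ)/def2-SVP, in electronic energy. With the second model of that solvent, the barrier, counted from the reactant at its lowest located minimum, falls by 1.5 kcal/mol on the way from the gas phase into the SMD (solvation model based on density) continuum model of acetonitrile, at B3LYP-D3(BJ)/def2-SVP, in electronic energy. Turning to the other solvent, the barrier, counted from the reactant at its lowest located minimum, moves by 0.9 kcal/mol on the way from the gas phase into a conductor-like polarizable continuum model of toluene, at B3LYP-D3(BJ)/def2-SVP, in electronic energy: the two values count as about the same. Its second model adds another figure: the barrier, counted from the reactant at its lowest located minimum, falls by 1.3 kcal/mol on the way from the gas phase into the SMD (solvation model based on density) continuum model of toluene, at B3LYP-D3(BJ)/def2-SVP, in electronic energy.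

What remains is where the step leads. The step has a reaction energy that comes to 2.7 kcal/mol in electronic energy between the reactant and the product, each at its lowest located minimum at ωB97M-V/def2-TZVP//B3LYP-D3(BJ)/def2-SVP in the gas phase.

The blind forecast of 3.0 kcal/mol for the reaction energy in electronic energy between the reactant and the product, each at its lowest located minimum at ωB97M-V/def2-TZVP//B3LYP-D3(BJ)/def2-SVP in the gas phase turned out 0.3 kcal/mol too high, which counts as a hit.

The path carries a reaction energy that comes to 2.1 kcal/mol in electronic energy between the minima at the two ends of the path at ωB97M-V/def2-TZVP//B3LYP-D3(BJ)/def2-SVP in the gas phase. The same path shows a reaction energy that comes to 1.2 kcal/mol in electronic energy between the minima at the two ends of the path at B3LYP-D3(BJ)/def2-SVP in the gas phase.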